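I start with what is drawn. The reactant is `Nc1[nH]ccc1O`, with labels `N[c:5]1[c:8](O)[cH:1][cH:6][nH:7]1`. It is a five-membered ring. C5 carries the amino group. C8, next to it, carries the hydroxyl group. C1 and C6 each carry one hydrogen. N7 has its own hydrogen and joins C6 to C5.

Now the product, `N[C:5]12[C:8](O)=[CH:1][CH:6]1[NH:7]2`. C5 and C6 are bonded to each other there. In the reactant both are already bonded to N7. So C5-C6 forms, and a three-membered ring of C5, C6 and N7 closes. I count the other ring of the product: C5, C8, C1, C6. It has four members. The two rings share the new bond. The amino group stays on C5, which is now a bridgehead. The hydroxyl group stays on C8. In the product C8-C1 is drawn as the one double bond of the carbon frame. I commit to that: one new bond, and the drawn double bonds move round it.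

The saddle point and the minima on both sides were optimised at B3LYP-D3(BJ)/def2-SVP. The two other levels are single points on those geometries. What does going to each of them do to the barrier? How high is the barrier at each? And what separates the two minima?

One convention comes ahead of any energy: unless something else is named, an energy here is an electronic energy at B3LYP-D3(BJ)/def2-SVP in the gas phase, and a barrier is counted from the minimum at the reactant end of the path.

I take the shifts in the order of the levels. In electronic energy in the gas phase, the change from B3LYP-D3(BJ)/def2-SVP to M06-2X/def2-TZVP//B3LYP-D3(BJ)/def2-SVP moves the barrier, counted from the minimum at the reactant end of the path, by 0.6 kcal/mol, which counts as about the same. Next level: in electronic energy in the gas phase, the change from B3LYP-D3(BJ)/def2-SVP to ωB97M-V/def2-TZVP//B3LYP-D3(BJ)/def2-SVP lowers the barrier, counted from the minimum at the reactant end of the path, by 2.0 kcal/mol.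

Now the barriers themselves, same order. In the calculation, with the saddle point and the minima on both sides kept as optimised at B3LYP-D3(BJ)/def2-SVP, the barrier in electronic energy above the minimum at the reactant end of the path in the gas phase comes to 94.8 kcal/mol at B3LYP-D3(BJ)/def2-SVP, 94.3 kcal/mol at M06-2X/def2-TZVP and 92.8 kcal/mol at ωB97M-V/def2-TZVP.

The reaction energies are left. For the closure the computed value is a reaction energy of 75.1 kcal/mol in electronic energy between the minima at the two ends of the path at B3LYP-D3(BJ)/def2-SVP in the gas phase. The single points on the same minima yield a reaction energy of 69.8 kcal/mol in electronic energy between the minima at the two ends of the path at M06-2X/def2-TZVP//B3LYP-D3(BJ)/def2-SVP in the gas phase. For the third level I note a reaction energy of 68.9 kcal/mol in electronic energy between the minima at the two ends of the path at ωB97M-V/def2-TZVP//B3LYP-D3(BJ)/def2-SVP in the gas phase.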